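Which bonds have to be made and broken in `C[C:3]#[N+:9][O-:8].C[C:5](C)=[N:1]C(F)(F)F>>C[C:3]1=[N:9][O:8][C:5](C)(C)[N:1]1C(F)(F)F`, what sits at the reacting atoms, and how high is the barrier of this step?

As drawn, from left to right, this step is a 1,3-dipolar cycloaddition of a nitrile oxide to an imine.

Two bonds have to be made, C3-N1 and O8-C5. As drawn, no bond breaks outright. C3-N9 drops to a double bond, and N1-C5 drops to a single bond. N9-O8 is a single bond as drawn on both sides of the arrow.

The nitrile oxide `C[C:3]#[N+:9][O-:8]` brings a chain of three reacting atoms: C3, N9 and O8. C3 carries a methyl group and is joined to N9 by a triple bond. N9 carries the formal positive charge, and O8, at the end of the chain, carries the formal negative charge. The two ends of this chain, C3 and O8, are the atoms that take up the new bonds, and N9 gains no new partner.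

The imine `C[C:5](C)=[N:1]C(F)(F)F` brings two reacting atoms, C5 and N1, joined by a double bond. C5 carries two methyl groups. N1 carries a trifluoromethyl group and has no hydrogen. The pairing as drawn joins O8 to C5 and C3 to N1, which puts oxygen on the imine carbon and carbon on the imine nitrogen.

The product `C[C:3]1=[N:9][O:8][C:5](C)(C)[N:1]1C(F)(F)F` holds a new ring of five atoms, closed by C3-N1 and O8-C5. In it C3 bears its methyl group, N1 and a double bond to N9. C5 bears its two methyl groups, O8 and N1. N1 bears C3, C5 and the trifluoromethyl group, and the product carries no formal charges.

Barriers from the separated molecules, in electronic energy, in the gas phase, on geometries optimised at B3LYP-D3(BJ)/def2-SVP. This step's barrier reads 5.5 kcal/mol at B3LYP-D3(BJ)/def2-SVP and 10.0 kcal/mol at B3LYP-D3(BJ)/def2-TZVP, a move by +4.5 kcal/mol. Of its class 66 steps are computed alike: for them that move has a median of +3.1 kcal/mol, and eight of ten lie between +2.1 kcal/mol and +4.2 kcal/mol: this step lies over the upper end of that span. What to allow for on a next step of this class computed alike: 1.1 kcal/mol around the barrier at B3LYP-D3(BJ)/def2-SVP with the class's median added, as in eight of ten or more of these steps. This step's own sum, 8.6 kcal/mol, misses its barrier at B3LYP-D3(BJ)/def2-TZVP by 1.4 kcal/mol: more than the allowance; with nothing added the two barriers lie 4.5 kcal/mol apart; this step is one of the 66 steps counted.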